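`CS[C:2]([O:3][CH2:4][C:1](C(=O)N(C)C)=[CH2:6])=[S:7]`

S7-C6 and O3-C4 are the two bonds at stake in `CS[C:2]([O:3][CH2:4][C:1](C(=O)N(C)C)=[CH2:6])=[S:7]>>CS[C:2](=[O:3])[S:7][CH2:6][C:1](C(=O)N(C)C)=[CH2:4]`. The step drawn here, read from left to right, is a [3,3] rearrangement of an O-allylic thiono compound to the S-allylic thiolo compound, drawn as one step. Reactant and product are open-chain isomers. In the reactant, the central carbon C2 carries a methylthio group, the thione sulfur S7 and the oxygen O3, and O3 is joined to the methylene carbon C4. C4 is attached to C1, which carries no hydrogen: C1 bears the dimethylamide group through its carbonyl carbon and is double-bonded to the terminal methylene carbon C6. Read from S7, the chain of reacting atoms runs through C2, O3, C4 and C1 to C6, six atoms in all. In the product, O3 is the carbonyl oxygen on C2, and S7 bridges C2 and the methylene carbon C6. C6 is attached to C1, and C4 is now the terminal methylene carbon. On the product side, S7-C6 is the new bond, and O3-C4 is lost. C2-O3 rises to a double bond, and S7-C2 drops to a single bond. C4-C1 rises to a double bond, and C1-C6 drops to a single bond. By reaction energy is meant the difference between the reactant and the product, each at its lowest located minimum; one set of geometries, optimised at B3LYP-D3(BJ)/def2-SVP, serves both levels; the comparison is of electronic energies in the gas phase. At B3LYP-D3(BJ)/def2-SVP this step's reaction energy is -18.0 kcal/mol; at B3LYP-D3(BJ)/def2-TZVP it is -19.9 kcal/mol, a shift of -1.9 kcal/mol. Over 367 counted steps of this class, the same change of level shifts the reaction energy by -2.3 kcal/mol in the median, by -2.7 kcal/mol to -1.8 kcal/mol in eight of ten; this step, one of those counted, lies inside that span. For a further step of this class, the class's rule gives that step's reaction energy at B3LYP-D3(BJ)/def2-TZVP as the one at B3LYP-D3(BJ)/def2-SVP less 2.3 kcal/mol, usually to within 0.5 kcal/mol, as far as that span reaches from the median; the margin is on the shift between the two levels alone, not on how accurate either level is. This step by the rule: -18.0 kcal/mol less 2.3 kcal/mol comes to -20.3 kcal/mol; the calculation at B3LYP-D3(BJ)/def2-TZVP has -19.9 kcal/mol; the difference, 0.4 kcal/mol, is inside the margin; without the median shift the two values lie 1.9 kcal/mol apart.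

How often such an estimate holds was counted on some computed cases of the class; for further cases it may hold less often.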